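Here is what the forecaster has on the board, and what we have too: `CC(=O)[c:3]1cc[c:8]([O:6][CH2:11]/[CH:7]=[CH:5]/C)[cH:1][cH:10]1>>CC(=O)[C:3]1=[CH:10][C@H:1]([C@H:5](C)[CH:7]=[CH2:11])[C:8](=[O:6])C=C1`. The forecaster pictured a single six-membered cyclic transition state, with the allyl chain carried from the oxygen over to the ring carbon next door. Let us read the drawing slowly. The oxygen O6 stands on the ring carbon C8. From O6 the chain runs to C11, then C7, then C5, and C5 carries a methyl group. C1 is the ring carbon beside C8, and the acetyl group stands on C3, across the ring from C8. On the right of the arrow, C1-C5 forms and O6-C11 breaks. C8-O6 rises to a double bond, C11-C7 rises to a double bond, and C7-C5 drops to a single bond. In the six-membered carbon ring, C1-C8 and C1-C10 drop to single bonds, and C10-C3 rises to a double bond.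

The step drawn here, read from left to right, is a Claisen-type [3,3]-sigmatropic rearrangement of an allyl vinyl or allyl aryl ether, sulfide or amine.

What did the forecaster make of these structures? It reasoned that the methyl group on C5 would keep the forming bond C1-C5 long at the saddle point. It reasoned that C1-C5 would be longer than the breaking bond O6-C11. The place of the saddle point on the path came next. The forecaster expected the dienone to lie uphill of the ether, and that alone should push the transition state later. The forecaster argued that early breaking of the weak carbon-oxygen bond would offset this push, so the transition state should sit centrally between the two ends. For the height of the climb, the forecaster reasoned that a boat arrangement would add to the barrier. The acetyl group on C3 was thought to withdraw electron density from the ring. That should make C1 less nucleophilic and should add slightly to the climb. The methyl group should add a little as well.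

So we have three questions for the calculation: the two lengths, the place on the path, and the height. We begin at the saddle point itself, a structure with a single imaginary frequency of 260i cm-1. Its six ring atoms lie roughly as in the boat form of cyclohexane.

Take the forming bond. In the dienone we find C1-C5 at 1.57 Å at the product end of the path, and the saddle point shows C1-C5 at 2.29 Å at the transition state. The forecast of 2.32 Å for C1-C5 came out 0.03 Å too long, which counts as a hit.

Now the bond that breaks. The ether starts with O6-C11 at 1.43 Å at the reactant end of the path, and the saddle point shows O6-C11 at 2.38 Å at the transition state. The forecast of 2.20 Å for O6-C11 came out 0.18 Å too short. The guess that C1-C5 would be longer than O6-C11 at the saddle point did not hold.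

How far has each bond travelled? For that question, the charges are IAO charges and the bond orders are of Wiberg's kind, in the IAO basis, at B3LYP-D3(BJ)/def2-SVP. The two main actors stand at C1-C5 with a bond order of 0.34 at the transition state and O6-C11 with a bond order of 0.15. Elsewhere in the cyclic array the calculation has C8-O6 with a bond order of 1.55, C11-C7 with a bond order of 1.64 and C7-C5 with a bond order of 1.33. Inside the carbon ring we find C1-C8 with a bond order of 1.13, C1-C10 with a bond order of 1.32 and C10-C3 with a bond order of 1.47. On the scale from one end of the path to the other, C1-C5 stands at 36% of its change in bond order, and O6-C11 stands at 84% of its change in bond order. The two forming and breaking bonds have made 60% of their change in bond order on average.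

That brings us to the place of the saddle point on the path. The blind forecast that the transition state would be central holds: the saddle point is central. At the transition state, C1-C5 is less advanced than O6-C11. Along the path C1-C5 lags behind O6-C11, and along the path the bonds change in one stage. Turning to the motion across the saddle point, C1-C5 makes up 65% of the stretching of the two forming and breaking bonds in the imaginary mode, and O6-C11 makes up 35% of the stretching of the two forming and breaking bonds in the imaginary mode.

The atoms of the breaking bond deserve a look on the board as well. The oxygen goes from a charge of -0.32 e on O6 at the reactant end of the path to a charge of -0.46 e on O6 at the transition state. Its partner goes from a charge of -0.04 e on C11 at the reactant end of the path to a charge of -0.17 e on C11 at the transition state.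

We come to the energies, the last of our three questions. For everything that comes now, the level is ωB97M-V/def2-TZVP//B3LYP-D3(BJ)/def2-SVP in the gas phase, the energies are given in free energy (low modes after Grimme, 1 atm) and a barrier is counted from the minimum at the reactant end of the path, unless something else is named. Across the whole step, from ether to dienone, the calculation gives a reaction energy that comes to 13.5 kcal/mol in free energy (low modes after Grimme, 1 atm) between the minima at the two ends of the path at ωB97M-V/def2-TZVP//B3LYP-D3(BJ)/def2-SVP in the gas phase.

Now the climb itself, which we can follow across several methods on the same geometries. In the calculation, the barrier in free energy (low modes after Grimme, 1 atm) above the minimum at the reactant end of the path in the gas phase, always with the saddle point and the minima on both sides as optimised at B3LYP-D3(BJ)/def2-SVP, comes to 34.9 kcal/mol at B3LYP-D3(BJ)/def2-SVP, 39.8 kcal/mol at B3LYP/6-31G(d), 41.0 kcal/mol at M06-2X/6-311+G(d,p), 37.6 kcal/mol at PBE0-D3(BJ)/def2-TZVP and 41.7 kcal/mol at ωB97M-V/def2-TZVP. The blind forecast of 37.0 kcal/mol for the barrier in free energy (low modes after Grimme, 1 atm) above the minimum at the reactant end of the path at ωB97M-V/def2-TZVP//B3LYP-D3(BJ)/def2-SVP in the gas phase came out 4.7 kcal/mol too low.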